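I start from the drawing: `C[C:4]1=[N+:1]([O-:7])CCC1.CO/[CH:3]=[CH:6]/C>>CO[C@H:3]1[O:7][N:1]2CCC[C@:4]2(C)[C@@H:6]1C`. On the left, C4 carries a methyl group and sits in a five-membered ring, double-bonded to N1. N1 carries the formal plus charge. O7 hangs on N1 and carries the formal minus charge. On the alkene, C3 carries a methoxy group and C6 carries a methyl group. So each end of the double bond has one substituent besides its hydrogen.

Now the bonds. C4-C6 forms. O7-C3 forms. C4-N1 drops to a single bond, and C6-C3 drops to a single bond. The product has a new five-membered ring fused to the old one, and C4 ends up as a quaternary center.

The step drawn here, read from left to right, is a 1,3-dipolar cycloaddition of a nitrone to an alkene.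

From these structures the forecaster reasoned that the methoxy group would make the alkene a good partner for the nitrone. The forecaster expected a lower barrier than for an unactivated alkene. The forecaster thought that the methyl group on C4 would hinder the approach. The forecaster reasoned that turning two pi bonds into two sigma bonds should release a lot of energy. It expected the quaternary center to take some of that energy back.

I need a number now, and I fix the convention before I take one. The setting, unless another is named: electronic energy, ωB97M-V/def2-TZVP//B3LYP-D3(BJ)/def2-SVP, the gas phase, with a barrier measured from the separated molecules.

I go to the saddle point. The calculation gives a barrier that comes to 14.5 kcal/mol in electronic energy above the separated molecules at ωB97M-V/def2-TZVP//B3LYP-D3(BJ)/def2-SVP in the gas phase. The blind forecast of 14.0 kcal/mol for the barrier in electronic energy above the separated molecules at ωB97M-V/def2-TZVP//B3LYP-D3(BJ)/def2-SVP in the gas phase proved 0.5 kcal/mol too low, which counts as a hit.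

Next I move the zero. The two partners can also rest in a complex, and I count from that. I get a barrier that comes to 21.6 kcal/mol in electronic energy above the complex of the two partners at ωB97M-V/def2-TZVP//B3LYP-D3(BJ)/def2-SVP in the gas phase. I want the distance between the two zeros on the geometry's own method as well. Counted from the complex of the two partners the barrier in electronic energy at B3LYP-D3(BJ)/def2-SVP in the gas phase is 9.4 kcal/mol higher than counted from the separated molecules. Keep basis-set superposition in mind: with a double-zeta basis, partners that sit close use each other's basis functions, so the complex and the saddle point both come out a few kcal/mol too low relative to the separated molecules.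

Now I keep the structures and change the method. Level after level on the same structures (the saddle point and the minima on both sides, from B3LYP-D3(BJ)/def2-SVP), the barrier in electronic energy above the separated molecules in the gas phase reads 9.9 kcal/mol at B3LYP-D3(BJ)/def2-SVP, 9.3 kcal/mol at PBE0-D3(BJ)/def2-SVP, 17.4 kcal/mol at ωB97X-D/def2-TZVP and 14.5 kcal/mol at ωB97M-V/def2-TZVP. I take the shifts one at a time. In electronic energy in the gas phase, the change from B3LYP-D3(BJ)/def2-SVP to PBE0-D3(BJ)/def2-SVP//B3LYP-D3(BJ)/def2-SVP moves the barrier, counted from the separated molecules, by 0.6 kcal/mol: the two values count as about the same. In electronic energy in the gas phase, the change from B3LYP-D3(BJ)/def2-SVP to ωB97X-D/def2-TZVP//B3LYP-D3(BJ)/def2-SVP raises the barrier, counted from the separated molecules, by 7.5 kcal/mol.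

Solvent comes last, and I take it one shift at a time. The barrier, counted from the separated molecules, rises by 4.1 kcal/mol on the way from the gas phase into a conductor-like polarizable continuum model of acetonitrile, at B3LYP-D3(BJ)/def2-SVP, in electronic energy. With the second model, the barrier, counted from the separated molecules, rises by 4.2 kcal/mol on the way from the gas phase into the SMD (solvation model based on density) continuum model of acetonitrile, at B3LYP-D3(BJ)/def2-SVP, in electronic energy. The other solvent gets both models too. The barrier, counted from the separated molecules, rises by 2.2 kcal/mol on the way from the gas phase into a conductor-like polarizable continuum model of toluene, at B3LYP-D3(BJ)/def2-SVP, in electronic energy. With its second model, the barrier, counted from the separated molecules, rises by 3.1 kcal/mol on the way from the gas phase into the SMD (solvation model based on density) continuum model of toluene, at B3LYP-D3(BJ)/def2-SVP, in electronic energy.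

That leaves where the step leads. The path ends with a reaction energy of -25.9 kcal/mol in electronic energy between the minima at the two ends of the path at ωB97M-V/def2-TZVP//B3LYP-D3(BJ)/def2-SVP in the gas phase. I also note a reaction energy of -17.6 kcal/mol in electronic energy between the minima at the two ends of the path at B3LYP-D3(BJ)/def2-SVP in the gas phase. The separated molecules give a reaction energy of -33.6 kcal/mol in electronic energy between the separate, relaxed molecules of the two sides at ωB97M-V/def2-TZVP//B3LYP-D3(BJ)/def2-SVP in the gas phase. The blind forecast of -29.0 kcal/mol for the reaction energy in electronic energy between the separate, relaxed molecules of the two sides at ωB97M-V/def2-TZVP//B3LYP-D3(BJ)/def2-SVP in the gas phase proved 4.6 kcal/mol too high.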